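`C[C@@:4]1([C:8]#[N:9])CO1`

Two bonds change in this step: C4-N9 forms and C4-C8 breaks. In the reactant `C[C@@:4]1([C:8]#[N:9])CO1`, C4 is a carbon of a three-membered ring that also holds an oxygen and a methylene group. C4 bears a methyl group and the cyano group, which is attached through C8; N9 is the outer atom of the triple bond. In the product `C[C@@:4]1([N+:9]#[C-:8])CO1`, the same two atoms are still triply bonded to each other, but the unit is turned round. N9 is now attached to C4 and is drawn with a positive formal charge, while C8 is the terminal atom and is drawn with a negative formal charge. The methyl group and the oxygen-containing ring are drawn unchanged on both sides of the arrow. The whole reaction is `C[C@@:4]1([C:8]#[N:9])CO1>>C[C@@:4]1([N+:9]#[C-:8])CO1`.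

At the saddle point the reacting atoms C4, C8 and N9 form a ring of three atoms. The saddle point and the minima on both sides were optimised at B3LYP-D3(BJ)/def2-SVP in the gas phase; the other levels are single points on those geometries. How high is the climb from the reactant minimum to this ring? What does each of the other levels give for it? How does the energy of the product minimum stand against that of the reactant minimum?

Throughout, energies are given in electronic energy at B3LYP-D3(BJ)/def2-SVP in the gas phase, unless something else is named, and a barrier is counted from the minimum at the reactant end of the path. For the height of the saddle point, with the saddle point and the minima on both sides kept as optimised at B3LYP-D3(BJ)/def2-SVP, the barrier in electronic energy above the minimum at the reactant end of the path in the gas phase comes to 55.2 kcal/mol at M06-2X/def2-TZVP, 54.3 kcal/mol at ωB97M-V/def2-TZVP and 58.9 kcal/mol at B3LYP-D3(BJ)/def2-SVP.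

The next question concerns the two ends of the path. At the geometry's own level the calculation gives a reaction energy of 16.4 kcal/mol in electronic energy between the minima at the two ends of the path at B3LYP-D3(BJ)/def2-SVP in the gas phase. The first of the single-point levels gives a reaction energy of 16.4 kcal/mol in electronic energy between the minima at the two ends of the path at M06-2X/def2-TZVP//B3LYP-D3(BJ)/def2-SVP in the gas phase. The second gives a reaction energy of 16.5 kcal/mol in electronic energy between the minima at the two ends of the path at ωB97M-V/def2-TZVP//B3LYP-D3(BJ)/def2-SVP in the gas phase.

There remain the shifts of the barrier against the geometry's own level, taken in the same order of levels. According to the calculation, going from B3LYP-D3(BJ)/def2-SVP to M06-2X/def2-TZVP//B3LYP-D3(BJ)/def2-SVP, in electronic energy in the gas phase, lowers the barrier, counted from the minimum at the reactant end of the path, by 3.7 kcal/mol. For the other functional, going from B3LYP-D3(BJ)/def2-SVP to ωB97M-V/def2-TZVP//B3LYP-D3(BJ)/def2-SVP, in electronic energy in the gas phase, lowers the barrier, counted from the minimum at the reactant end of the path, by 4.6 kcal/mol.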